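Student: When someone quotes "the barrier" of this rearrangement, which number do they mean?

Tutor: Several correct numbers can be quoted for one saddle point. Let us begin with the structures, and here is the step: `C[C:1](=[NH:7])[O:3][CH2:6]/[CH:2]=[CH:4]/c1ccccc1F>>C[C:1]([NH:7][C@@H:4](c1ccccc1F)[CH:2]=[CH2:6])=[O:3]`. On the left, C1 bears a methyl group, a double bond to N7 and a single bond to O3. N7 carries one hydrogen. O3 is joined to the methylene carbon C6, C6 is joined to C2, and C2 is joined by a double bond to C4. C4 bears a benzene ring with a fluorine on the ring carbon next to the point of attachment. On the right, C4 carries that ring, N7, C2 and one hydrogen.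

So the new bond N7-C4 forms and O3-C6 breaks. As drawn, C1-O3 rises to a double bond and N7-C1 drops to a single bond. In the same step, C6-C2 rises to a double bond and C2-C4 drops to a single bond. At the transition state the reacting atoms form a ring of six atoms, in the chair shape.

As drawn, from left to right, this step is a [3,3]-sigmatropic rearrangement of an allylic imidate to an amide (the Overman type).

Three questions stand open. How high is the saddle point? From which starting point is that height counted? How far does the number move when the level changes and the geometries stay?

Here the level is ωB97M-V/def2-TZVP//B3LYP-D3(BJ)/def2-SVP in the gas phase, energies are told in electronic energy and a barrier is measured from the reactant at its lowest located minimum, save where something else is named. The rearrangement then faces a barrier that comes to 41.0 kcal/mol above the reactant at its lowest located minimum, in electronic energy at ωB97M-V/def2-TZVP//B3LYP-D3(BJ)/def2-SVP in the gas phase.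

Now the starting point. One molecule reacts here, so there are no separated partners to count from. The minimum at the reactant end of the path is a starting point of its own, though. Counted from there, the calculation gives a barrier that comes to 41.2 kcal/mol above the minimum at the reactant end of the path, in electronic energy at ωB97M-V/def2-TZVP//B3LYP-D3(BJ)/def2-SVP in the gas phase.

Next, keep the geometries and vary the level. Side by side, the barrier in electronic energy above the reactant at its lowest located minimum in the gas phase, always with the saddle point and the minima on both sides as optimised at B3LYP-D3(BJ)/def2-SVP, comes to 37.0 kcal/mol at B3LYP-D3(BJ)/def2-SVP, 38.7 kcal/mol at PBE0-D3(BJ)/def2-TZVP, 43.4 kcal/mol at ωB97X-D/def2-SVP, 41.3 kcal/mol at ωB97X-D/def2-TZVP and 41.0 kcal/mol at ωB97M-V/def2-TZVP.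

Each of these can also be set against the level of the geometries themselves. Take the step to the first of them: in electronic energy in the gas phase, the change from B3LYP-D3(BJ)/def2-SVP to PBE0-D3(BJ)/def2-TZVP//B3LYP-D3(BJ)/def2-SVP raises the barrier, counted from the reactant at its lowest located minimum, by 1.7 kcal/mol. Turning to the next one, in electronic energy in the gas phase, the change from B3LYP-D3(BJ)/def2-SVP to ωB97X-D/def2-SVP//B3LYP-D3(BJ)/def2-SVP raises the barrier, counted from the reactant at its lowest located minimum, by 6.4 kcal/mol. For the remaining comparison, in electronic energy in the gas phase, the change from B3LYP-D3(BJ)/def2-SVP to ωB97X-D/def2-TZVP//B3LYP-D3(BJ)/def2-SVP raises the barrier, counted from the reactant at its lowest located minimum, by 4.3 kcal/mol.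

Where does the step lead, from the imidate to the amide?

The step has a reaction energy of -12.1 kcal/mol between the minima at the two ends of the path, in electronic energy at ωB97M-V/def2-TZVP//B3LYP-D3(BJ)/def2-SVP in the gas phase.

The same path shows a reaction energy of -12.2 kcal/mol between the minima at the two ends of the path, in electronic energy at B3LYP-D3(BJ)/def2-SVP in the gas phase.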